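A: Start with the two sulfones as drawn, `CC(C)C[C@@]1(C)C=CCS1(=O)=O` and `C[C@]1(c2cc(F)cc(F)c2)C=CCS1(=O)=O`. Each is a five-membered ring with a sulfonyl group and one ring double bond.

B: Which atoms take part?

A: The labelled step for the isobutyl member is `CC(C)C[C@@:2]1(C)[CH:6]=[CH:7][CH2:1][S:5]1(=O)=O>>CC(C)C/[C:2](C)=[CH:6]/[CH:7]=[CH2:1].O=[S:5]=O`. S5 sits between C1 and C2 and leaves as sulfur dioxide, with C1-S5 and C2-S5 both breaking. The ring double bond C6-C7 drops to a single bond, while C2-C6 rises to a double bond and C7-C1 rises to a double bond. C1 is a plain ring methylene. C2 is quaternary and carries a methyl group in both members.

B: And the one change?

A: It is the second group on C2: isobutyl in one member, 3,5-difluorophenyl in the other. That group stands directly on a reacting atom, at the carbon end of C2-S5.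

B: What would one expect from the structures?

A: The forecaster reasoned that the aryl ring would overlap with the developing p character on C2 as C2-S5 lengthened. It expected a benzylic-type stabilization at the transition state that the tetrahedral C2 of the reactant would lack. The meta fluorines should leave that conjugating ability intact, and the isobutyl group would offer no such help. The forecaster concluded that the 3,5-difluorophenyl member would have the lower barrier, and it estimated the size of the gap. Energies are given in electronic energy at ωB97M-V/def2-TZVP//B3LYP-D3(BJ)/def2-SVP in the gas phase, unless something else is named, and a barrier is counted from the reactant at its lowest located minimum. On the direction of the effect: the blind forecast that the 3,5-difluorophenyl member would have the lower barrier holds: the barrier in electronic energy above the reactant at its lowest located minimum at ωB97M-V/def2-TZVP//B3LYP-D3(BJ)/def2-SVP in the gas phase for the isobutyl member, 36.0 kcal/mol, is higher than that for the 3,5-difluorophenyl member, 32.4 kcal/mol. The blind forecast of 2.5 kcal/mol for the gap by which the 3,5-difluorophenyl member would lie below the other, both barriers taken in electronic energy above the reactant at its lowest located minimum at ωB97M-V/def2-TZVP//B3LYP-D3(BJ)/def2-SVP in the gas phase, came out 1.1 kcal/mol too small, which counts as a hit.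

B: Set the two members side by side for me.

A: In the calculation, the barrier in electronic energy above the reactant at its lowest located minimum at ωB97M-V/def2-TZVP//B3LYP-D3(BJ)/def2-SVP in the gas phase of the 3,5-difluorophenyl member lies 3.6 kcal/mol below that of the isobutyl member.

B: The group stands on C2. Take C2-S5 at the two transition states.

A: In the optimised structures, C2-S5 at the transition state of the 3,5-difluorophenyl member, 2.44 Å, is shorter than that bond at the transition state of the isobutyl member, 2.53 Å.

B: And C1-S5, the other bond to sulfur?

A: C1-S5 at the transition state of the 3,5-difluorophenyl member, 2.28 Å, is longer than that bond at the transition state of the isobutyl member, 2.18 Å.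

B: How do the two bonds compare within each member?

A: For the isobutyl member, C1-S5 at the transition state of the isobutyl member, 2.18 Å, is shorter than C2-S5, 2.53 Å. For its partner in the pair, C2-S5 at the transition state of the 3,5-difluorophenyl member, 2.44 Å, is longer than C1-S5, 2.28 Å.

B: How far have the bonds come in terms of bond order?

A: The bond orders are of Wiberg's kind, in the IAO basis, at B3LYP-D3(BJ)/def2-SVP. The computed shares give this finding: the mean share of their change in bond order that the two breaking bonds have made at the transition state of the isobutyl member, 57%, and that at the transition state of the 3,5-difluorophenyl member, 58%, are about the same. Bond by bond, at the transition state of the isobutyl member, C2-S5 is further along than C1-S5.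

B: How evenly do they change?

A: The synchronicity at the transition state of the isobutyl member, 0.79, is smaller than that at the transition state of the 3,5-difluorophenyl member, 0.90.

B: Where on the path does the saddle point stand?

A: In the calculation, the transition state is central in both members.

B: And where does the step end?

A: Computed for the separated products, the reaction energy in electronic energy between the separate, relaxed molecules of the two sides at ωB97M-V/def2-TZVP//B3LYP-D3(BJ)/def2-SVP in the gas phase for the isobutyl member, 15.9 kcal/mol, is higher than that for the 3,5-difluorophenyl member, 13.6 kcal/mol.

B: Does the C1-S5 distance at the transition state go along with the barrier here?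

A: In this pair the lower barrier in electronic energy above the reactant at its lowest located minimum at ωB97M-V/def2-TZVP//B3LYP-D3(BJ)/def2-SVP in the gas phase goes with the longer C1-S5 distance at the transition state.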